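`C[c:1]1[n:5]o[c:4](N)[c:6]1C`

You have one bond to make here, C4-N5, and three to rework, C4-C6, C1-C6 and C1-N5, so keep them in view as you read the step: `C[c:1]1[n:5]o[c:4](N)[c:6]1C>>C[C:1]1=[C:6](C)[C@:4]2(N)O[N:5]12`. The steps of one class all share one pattern of changing bonds between the same elements; in this step a carbon-nitrogen bond forms, an aromatic carbon-carbon bond becomes a double bond, an aromatic carbon-carbon bond becomes a single bond, an aromatic carbon-nitrogen bond becomes a single bond, an aromatic carbon-oxygen bond becomes a single bond and an aromatic nitrogen-oxygen bond becomes a single bond; the members are steps that start from one molecule, taken from two public data sets and computed anew. In the steps of one class the same bonds change and the same ones share an atom; the members have at most 10 non-hydrogen atoms.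

What are you looking at on the left? An isoxazole, a single five-membered ring that runs C1, N5, the ring oxygen, C4, C6 and back to C1. What sits on those atoms? C1 carries a methyl group, C6 carries a methyl group, and C4 carries an amino group. N5 has no substituent at all, only its two ring neighbours, C1 and the oxygen. Now look for the atoms that must meet: N5 and C4 are both bonded to the ring oxygen, and C4-N5 forms between them, straight across the ring. C4-C6 drops to a single bond. C1-N5 drops to a single bond as well, and C1-C6 rises to a double bond.

And what is new on the right? The product is an isomer of the reactant with two rings that share C4-N5: a three-membered ring of C4, N5 and the oxygen, and a four-membered ring of C4, N5, C1 and C6. C4 now bears four non-hydrogen neighbours, namely the amino group, the oxygen, N5 and C6, and it is drawn as a stereocentre. N5 bears three ring bonds, to the oxygen, C1 and C4.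

The two barriers are taken from the minimum at the reactant end of the path; one level serves throughout, B3LYP-D3(BJ)/def2-SVP, for geometries and harmonic frequencies too; free energies are for an ideal gas at 1 atm, 298.15 K; in this class one molecule passes through the saddle point. To the electronic barrier are added the changes in zero-point energy and thermal enthalpy and the entropy term, which is minus the temperature times the change in entropy. A correction of -1.8 kcal/mol leads from this step's barrier of 79.3 kcal/mol in electronic energy to 77.5 kcal/mol in free energy. 32 of this class's steps give a median correction of -3.5 kcal/mol; their middle four fifths span -4.0 kcal/mol to -2.4 kcal/mol; the step told here lies over that range. With only the electronic barrier of a further step in hand: take off 3.5 kcal/mol, keep 1.1 kcal/mol as margin; at least four of five counted steps lay inside. Checked on this step itself: 75.8 kcal/mol from the rule, 77.5 kcal/mol from the calculation, a distance of 1.7 kcal/mol, outside the margin.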